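Two structures open the case: the tert-butoxy member `CC(C)(C)O[C:2](=[CH2:6])[CH2:4][Se@@:3](C)=[O:8]` and the acetyl member `CC(=O)[C:2](=[CH2:6])[CH2:4][Se@@:3](C)=[O:8]`. Both carry a methylene end C6 doubly bonded to C2, and a methylene C4 singly bonded to C2 and to Se3. Se3 bears a methyl group and O8. The two differ in one group only, the one on C2. The step as drawn for the tert-butoxy member is `CC(C)(C)O[C:2](=[CH2:6])[CH2:4][Se@@:3](C)=[O:8]>>CC(C)(C)O[C:2]([CH2:6][O:8][Se:3]C)=[CH2:4]`, and for the acetyl member it is `CC(=O)[C:2](=[CH2:6])[CH2:4][Se@@:3](C)=[O:8]>>CC(=O)[C:2]([CH2:6][O:8][Se:3]C)=[CH2:4]`. C6-O8 forms and C4-Se3 breaks. C2-C4 rises to a double bond, while C6-C2 and Se3-O8 each drop to a single bond. The reacting atoms form a ring of five atoms at the transition state. C2 keeps the same three neighbours on both sides of the arrow. It stands next to C6, where a bond forms, and next to C4, where a bond breaks.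

The forecaster reasoned that O8 would act as the nucleophilic end and C6 as the carbon under attack. It expected the acetyl group to draw electron density away from C6 and to ease the attack of the oxygen. It expected the tert-butoxy group to push electron density onto C6 and to give a higher barrier. The forecaster concluded that the acetyl member would have the lower barrier. It judged that a group on C2 would act directly on C6 without overwhelming it. It guessed a size for the gap between the two barriers.

Unless something else is named, an energy here is an electronic energy at ωB97M-V/def2-TZVP on geometries from B3LYP-D3(BJ)/def2-SVP in the gas phase, and a barrier is counted from the reactant at its lowest located minimum. The blind forecast that the acetyl member would have the lower barrier holds: the barrier in electronic energy above the reactant at its lowest located minimum at ωB97M-V/def2-TZVP//B3LYP-D3(BJ)/def2-SVP in the gas phase for the acetyl member, 14.7 kcal/mol, is lower than that for the tert-butoxy member, 23.6 kcal/mol. On the size of the gap between the members, the blind forecast of 2.5 kcal/mol for the gap by which the acetyl member would lie below the other, both barriers taken in electronic energy above the reactant at its lowest located minimum at ωB97M-V/def2-TZVP//B3LYP-D3(BJ)/def2-SVP in the gas phase, came out 6.4 kcal/mol too small. The barrier in electronic energy above the reactant at its lowest located minimum at ωB97M-V/def2-TZVP//B3LYP-D3(BJ)/def2-SVP in the gas phase of the acetyl member lies 8.9 kcal/mol below that of the tert-butoxy member.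

Then the transition states, taking C6-O8 and then C4-Se3, the two bonds that form and break. By bond order is meant the Wiberg bond order in the IAO basis, at B3LYP-D3(BJ)/def2-SVP. For the bond at the methylene end, the share of its change in bond order that C6-O8 has made at the transition state of the acetyl member, 40%, is larger than that at the transition state of the tert-butoxy member, 31%. In distance, C6-O8 at the transition state of the acetyl member, 2.00 Å, is shorter than that bond at the transition state of the tert-butoxy member, 2.16 Å. At the other methylene, the share of its change in bond order that C4-Se3 has made at the transition state of the tert-butoxy member, 51%, is larger than that at the transition state of the acetyl member, 37%. In distance, C4-Se3 at the transition state of the tert-butoxy member, 2.56 Å, is longer than that bond at the transition state of the acetyl member, 2.37 Å. Within one member, C4-Se3 is further along than C6-O8 at the transition state of the tert-butoxy member. On the position of each saddle point along the path, the transition state of the tert-butoxy member is central, and the transition state of the acetyl member is early. At the product side of the step, the reaction energy in electronic energy between the separate, relaxed molecules of the two sides at ωB97M-V/def2-TZVP//B3LYP-D3(BJ)/def2-SVP in the gas phase for the tert-butoxy member, -12.8 kcal/mol, and that for the acetyl member, -13.2 kcal/mol, are about the same.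

Does the C6-O8 distance at the transition state go along with the barrier here?

In this pair the lower barrier in electronic energy above the reactant at its lowest located minimum at ωB97M-V/def2-TZVP//B3LYP-D3(BJ)/def2-SVP in the gas phase goes with the shorter C6-O8 distance at the transition state.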